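Bonds to make and break in `Fc1cc(F)cc([CH2:6][OH:5])c1.C/[CH:1]=[N:9]/C>>Fc1cc(F)cc([CH:6]=[O:5])c1.C[CH2:1][NH:9]C`: H6-C1 and H5-N9 form, H6-C6 and O5-H5 break. As drawn, from left to right, this step is an uncatalysed transfer of two hydrogens from an alcohol to an imine.

The alcohol is `[OH:5][CH2:6]c1cc(F)cc(F)c1`: a benzene ring with two fluorines and one side chain, the fluorines meta to each other and each meta to the side chain. Neither fluorine stands on a reacting atom. The side chain is C6 with O5 on it. C6 is bonded to its ring carbon, to O5, to H6 and to a second hydrogen that carries no label and stays on C6 throughout. O5 is bonded to C6 and to H5. So the two hydrogens in play stand on neighbouring atoms, one on carbon and one on oxygen.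

The imine is `C/[CH:1]=[N:9]/C`. C1 bears a methyl group and one hydrogen, and it is double-bonded to N9. N9 bears a methyl group and has no hydrogen at all. C1 and N9 are the second pair of neighbouring atoms, and every species is drawn neutral.

Pairing the atoms: H6 starts on the carbon C6 and ends on the carbon C1, while H5 starts on the oxygen O5 and ends on the nitrogen N9. In the same step C6-O5 rises to a double bond and C1-N9 drops to a single bond.

New in the products: `[O:5]=[CH:6]c1cc(F)cc(F)c1` is an aldehyde, its C6 bearing the ring, one hydrogen and the double bond to O5; `C[CH2:1][NH:9]C` is a secondary amine, its C1 now a methylene carbon that holds the former H6, and its N9 holding the former H5 beside two carbons.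

Both barriers count from the separated molecules, at B3LYP-D3(BJ)/def2-SVP in the gas phase, with geometries and harmonic frequencies of that level; in this class two molecules meet at the saddle point. Added here is the change in zero-point energy, the energy that a molecule's vibrations keep even at absolute zero. The barrier goes from 16.0 kcal/mol in electronic energy to 14.3 kcal/mol with zero-point energy: by -1.7 kcal/mol. In the 76 reactions counted for this class the median correction is -1.3 kcal/mol, four in five from -2.0 kcal/mol to -0.7 kcal/mol. Taking 1.3 kcal/mol off the electronic barrier of each of these reactions gave the one with zero-point energy to within 0.7 kcal/mol in at least four cases in five: the margin to keep. Here: 14.7 kcal/mol with the median correction, 14.3 kcal/mol by the calculation: 0.4 kcal/mol apart, inside the margin. On the same geometries the more reliable ωB97M-V/def2-TZVP gives this step an electronic barrier of 26.3 kcal/mol.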